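`CC(C)C[C@:3]1(C)[CH:2]=[CH:9][C:8]1=O`

C8-C3, C2-C3, C9-C2 and C8-C9 are the bonds to sort out in `CC(C)C[C@:3]1(C)[CH:2]=[CH:9][C:8]1=O>>CC(C)C/[C:3](C)=[CH:2]\[CH:9]=[C:8]=O`. The step drawn here, read from left to right, is an electrocyclic ring opening of a cyclobutenone to a vinylketene. On the left stands a four-membered carbocycle, ring atoms C3, C2, C9 and C8: a cyclic ketone with its carbonyl at C8 and its ring double bond between C2 and C9. On the right stands an open chain made of the same atoms: a ketene unit at C8, joined through C9 and C2 to a trisubstituted alkene carbon, C3. One sigma bond goes: C8-C3 breaks, and that opens the ring. No bond forms between atoms that were unbonded on the left. The remaining changes are changes of order along the chain. C2-C3 rises to a double bond. C9-C2 drops to a single bond. C8-C9 rises to a double bond, leaving C8 with two double bonds, one to C9 and one to oxygen. On the left, C3 is a quaternary stereocentre, carrying a methyl group and an isobutyl group besides its ring bonds to C2 and C8. With C8 gone from it, C3 is a stereocentre no longer. The new double bond has a drawn geometry instead: across C2-C3 the isobutyl group stands cis to C9 and the methyl group trans to it. Both reaction energies are taken between the reactant and the product, each at its lowest located minimum, the reactant side's energy being taken off the product side's; everything here is at B3LYP-D3(BJ)/def2-SVP in the gas phase, the geometries and harmonic frequencies too; the class is one in which one molecule becomes another; free energies are for ideal gases at 298.15 K, each species at 1 atm. For this step the calculation gives a reaction energy of -7.4 kcal/mol in electronic energy and of -9.3 kcal/mol in free energy: its correction is -1.9 kcal/mol. By itself the entropy term is -1.6 kcal/mol: no molecule is gained or lost, so little free motion is traded for vibration or back; the rest of the correction, -0.3 kcal/mol, is zero-point energy and thermal enthalpy. Class aside, over 14,077 computed steps in which one molecule becomes another, none larger than 26 non-hydrogen atoms, the median of the corrections is 0.0 kcal/mol and four in five fall between -1.7 kcal/mol and +2.8 kcal/mol; so a step of no known class is estimated by its electronic reaction energy unchanged, with 2.8 kcal/mol as the margin. Set apart as this class, 919 counted steps show a median correction of -1.8 kcal/mol, with -2.7 kcal/mol to -0.9 kcal/mol for four in five; this step lies inside that range. The finer rule puts the reaction energy in free energy of a further step of the class at its electronic reaction energy less 1.8 kcal/mol, margin 0.9 kcal/mol, as far as that range reaches from the median; what the margin covers is the correction's spread, not the error of a reaction energy. On this step the coarser rule adds nothing: -7.4 kcal/mol against -9.3 kcal/mol computed, 1.9 kcal/mol apart, inside the coarser rule's margin of 2.8 kcal/mol. By the class's median, -7.4 kcal/mol less 1.8 kcal/mol, the estimate for this step is -9.2 kcal/mol: a gap of 0.1 kcal/mol to the computed -9.3 kcal/mol, inside the class's margin of 0.9 kcal/mol; the nearer estimate is the class's.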